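`Cl[C:7]#[N+:2][N-:1]c1ccccc1.COC(=O)[CH:9]=[CH2:6]`

Let us draw the ring of five atoms in which the bonds change: C7, N2, N1, C9 and C6. Here is the step as drawn, with the two partners on the left, their reacting atoms labelled, and the ring on the right: `Cl[C:7]#[N+:2][N-:1]c1ccccc1.COC(=O)[CH:9]=[CH2:6]>>COC(=O)[C@H:9]1[N:1](c2ccccc2)[N:2]=[C:7](Cl)[CH2:6]1`. The step drawn here, read from left to right, is a 1,3-dipolar cycloaddition of a nitrile imine to an alkene.

Take the left partner, `Cl[C:7]#[N+:2][N-:1]c1ccccc1`, and walk along its chain. The chlorine sits on C7, a triple bond joins C7 to N2, and N2 is joined to N1, which carries a phenyl ring. N2 bears the formal positive charge and N1 the formal negative charge. The other partner, `[CH2:6]=[CH:9]C(=O)OC`, has a double bond between C9 and C6: C9 carries the ester group and C6 is a methylene end.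

Two bonds form, and we can name them from the drawing: C7-C6 and N1-C9. The ring closes with the chlorine on C7, the phenyl ring on N1 and the ester group on C9. C6-C9 drops to a single bond. C7-N2 is drawn triple on the left and double on the right. N2-N1 is drawn single on both sides. The drawing leaves open where the transition state lies, how high it stands, and in what order the two new bonds form.

For the energies, the level is B3LYP-D3(BJ)/def2-SVP in the gas phase, the energies are given in electronic energy and a barrier is counted from the complex of the two partners, unless something else is named. For the bonds, the charges are IAO charges and the bond orders are of Wiberg's kind, in the IAO basis.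

The atoms to watch are C7, C6, N1 and C9. In the calculation, at 2% of the stretch of the path in which the bonds change, the electronic energy at B3LYP-D3(BJ)/def2-SVP in the gas phase is 0.8 kcal/mol above the complex of the two partners, with C7-C6 at 2.59 Å (bond order 0.11), N1-C9 at 2.83 Å (0.06).

Where does the transition state lie? The transition state lies at 17% of the stretch of the path in which the bonds change. And how far have the two forming bonds come there? At the transition state the two forming bonds stand, on average, at 12% of their change in bond order; under 40% counts as early and over 60% as late, so it is early; the per cent of the stretch measures something else, the place on the way.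

How high does it stand? The computed climb comes out as a 1.2 kcal/mol barrier in electronic energy above the complex of the two partners at B3LYP-D3(BJ)/def2-SVP in the gas phase. Right beside it stands a 3.3 kcal/mol barrier in electronic energy above the complex of the two partners at ωB97M-V/def2-TZVP//B3LYP-D3(BJ)/def2-SVP in the gas phase.

Do C7-C6 and N1-C9 change together or one after the other? Along the path N1-C9 lags behind C7-C6. C7-C6 has made half of its change by 39% of the stretch of the path in which the bonds change, and N1-C9 has made half of its change by 65% of that stretch. The path has a single stage.

Now we turn back to C7-C6 and N1-C9, the two bonds that close the ring. The calculation finds that at 75% of the stretch of the path in which the bonds change, the electronic energy at B3LYP-D3(BJ)/def2-SVP in the gas phase is 29.8 kcal/mol below the complex of the two partners, with C7-C6 at 1.56 Å (bond order 0.94), N1-C9 at 2.07 Å (0.59). The point at 75% of that stretch is not the path's end: its energy stands 29.2 kcal/mol above the minimum at the product end of the path. Over the path, the calculation gives a -59.0 kcal/mol reaction energy in electronic energy between the minima at the two ends of the path at B3LYP-D3(BJ)/def2-SVP in the gas phase.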